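`COc1cccc(/[N:6]=[CH:1]/[CH:2]=[C:5](/C)[CH3:9])c1`

The bonds to make and break, H9-N6 and H9-C9, can be read off the reaction as drawn: `COc1cccc(/[N:6]=[CH:1]/[CH:2]=[C:5](/C)[CH3:9])c1>>COc1cccc([NH:6]/[CH:1]=[CH:2]\[C:5](C)=[CH2:9])c1`. As drawn, from left to right, this step is a [1,5] sigmatropic shift of hydrogen from a methyl group, cis to the imine carbon and facing the lone pair of nitrogen, to the nitrogen of a 1-azadiene, giving a dienamine. On the left stands a single molecule, with one double bond in C1-N6 and another in C5-C2. N6 carries no hydrogen at this stage. C5 bears two methyl groups, and C9 is the carbon of the one drawn cis to C1 across the C5-C2 double bond. C9 holds three hydrogens, and H9 is the one that has to travel. The second methyl group on C5 is a spectator as drawn. The aryl group on N6 is a benzene ring with a methoxy group meta to the nitrogen. On the right stands again a single molecule, now with a hydrogen on nitrogen. H9-N6 forms and H9-C9 breaks, and C9 ends up as a methylene end with two hydrogens. C9-C5 rises to a double bond and C5-C2 drops to a single bond. C2-C1 rises to a double bond and C1-N6 drops to a single bond. Across the new C2-C1 double bond, N6 and C5 are drawn cis to each other. C1 and C2 carry one hydrogen each on both sides of the arrow.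

Everything here is at B3LYP-D3(BJ)/def2-SVP in the gas phase, the geometries and harmonic frequencies too; throughout this class one molecule becomes another; both reaction energies are differences between the reactant and the product, each at its lowest located minimum, product side less reactant side. For this step the calculation gives a reaction energy of 1.0 kcal/mol in electronic energy and of 1.9 kcal/mol with zero-point energy: its correction is +0.9 kcal/mol. Every vibration keeps some energy even at absolute zero, its zero-point energy; no molecule is gained or lost here, so the correction reflects stiffer or softer vibrations, not more or fewer of them. Leaving the class aside and counting all 14,077 computed steps in which one molecule becomes another, none larger than 26 non-hydrogen atoms, the corrections centre on a median of 0.0 kcal/mol, with four in five between -0.9 kcal/mol and +1.8 kcal/mol; so a step of no known class is estimated by its electronic reaction energy unchanged, with 1.8 kcal/mol as the margin. Counting this class alone, 71 steps give a median correction of +0.9 kcal/mol, four in five between +0.8 kcal/mol and +1.2 kcal/mol; this step lies inside that range. On a further step of the class the estimate of the reaction energy with zero-point energy is its electronic reaction energy plus 0.9 kcal/mol, give or take 0.3 kcal/mol, as far as that range reaches from the median; such a margin covers the correction alone and says nothing of how accurate either reaction energy is. On this step the coarser rule adds nothing: 1.0 kcal/mol against 1.9 kcal/mol computed, 0.9 kcal/mol apart, inside the coarser rule's margin of 1.8 kcal/mol. With the class's median, 1.0 kcal/mol plus 0.9 kcal/mol, the estimate for this step, 1.9 kcal/mol, meets the computed value to the tenth; on this step the class's rule is the closer of the two.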